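A: Start with the groups in `O=[S:6]1(=O)[CH2:7][C:9](Cl)=[C:4](C2CCC2)[CH2:2]1>>O=[S:6]=O.Cl[C:9](=[CH2:7])[C:4](C1CCC1)=[CH2:2]`. The reactant is a five-membered ring that holds a sulfonyl group: S6 carries two oxygens and is bonded to the methylene carbons C7 and C2.

B: And the double bond?

A: It joins C9 and C4, the two ring carbons between those methylene carbons. C9 carries the chlorine and is bonded to C7. C4 carries the cyclobutyl group and is bonded to C2.

B: So the two sides of the ring carry different groups: a chlorine atom on one alkene carbon, a saturated four-membered ring on the other. What has to change to reach the products?

A: Sulfur leaves with both its oxygens as sulfur dioxide, `O=[S:6]=O`. Two bonds break, C7-S6 and C2-S6.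

B: What becomes of the carbons left behind?

A: C7, C9, C4 and C2 stay linked as a chain. C7-C9 rises to a double bond, C4-C2 rises to a double bond, and C9-C4 drops to a single bond. The result is the diene `[CH2:7]=[C:9](Cl)[C:4](=[CH2:2])C1CCC1`, with C7 and C2 as its methylene ends and the chlorine and the cyclobutyl group on its two inner carbons.

B: Does the cyclobutyl ring take part?

A: None of its bonds changes, and the carbon-chlorine bond stays as well. Both groups remain on C4 and C9.

B: And all of this belongs to one step?

A: Yes, one saddle point links the ring to the diene and sulfur dioxide.

B: How high is it?

A: No structure was relaxed in a solvent: each number there rests on single points at the gas-phase geometries and is set against the gas phase; energies are electronic, at B3LYP-D3(BJ)/def2-SVP, the barrier counted from the minimum at the reactant end of the path; 0.5 kcal/mol or less counts as about the same. The calculation gives the step a barrier of 20.0 kcal/mol in the gas phase.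

B: In acetonitrile the conductor-like model raises the barrier by 1.5 kcal/mol and SMD raises it by 1.8 kcal/mol.

A: In toluene the conductor-like model raises the barrier by 0.9 kcal/mol and SMD raises it by 1.3 kcal/mol.

B: Of the two solvents in the conductor-like model, acetonitrile gives the higher barrier, by 0.6 kcal/mol.

A: By charge is meant the IAO charge. The labelled atoms are S6, C7, C9, C4 and C2 of the reactant's ring: C7-S6 breaks, C2-S6 breaks, C7-C9 rises to a double bond, C4-C2 rises to a double bond and C9-C4 drops to a single bond. The labelled atoms bear 0.65 e less charge, whatever its sign, at the transition state than at the reactant end of the path. In every 100 steps computed alike whose labelled atoms bear over 0.10 e less charge, signs aside, at the transition state, acetonitrile in the conductor-like model lowers the barrier in 31, raises it in 32 and leaves it about the same in 37: this step belongs to the 32 with the higher barrier; in SMD acetonitrile raises this step's barrier. On the same geometries the more reliable ωB97M-V/def2-TZVP gives this step a gas-phase barrier of 35.1 kcal/mol.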